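`CC/[CH:9]=[CH:3]/[C:6](C)=[CH2:5].N#C/[CH:1]=[CH:2]/Cl`

Look with me at the ring of six atoms in which the bonds change: C5, C6, C3, C9, C1 and C2. At the saddle point these reacting atoms close up into that ring, and its shape is endo. Where do the atoms come from? Four of them belong to the diene `CC/[CH:9]=[CH:3]/[C:6](C)=[CH2:5]`, which bears a methyl group on C6 and an ethyl group on C9. The other two belong to `N#C/[CH:1]=[CH:2]/Cl`, where C1 carries the cyano group and C2 carries the chlorine.

Now read the product, `CC[C@H:9]1[CH:3]=[C:6](C)[CH2:5][C@H:2](Cl)[C@H:1]1C#N`, against the two starting molecules. Two bonds form. C5-C2 is a new bond, and C9-C1 is a new bond as well. C5-C6 drops to a single bond, C3-C9 drops to a single bond, and C2-C1 drops to a single bond. C6-C3 rises to a double bond. You can see all of this from the drawings alone.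

What can you not see from the drawings? How high the saddle point lies. And here is the question for today: how does that number differ when the same structures are handed to another level? Before any energy, fix the convention: the level is B3LYP-D3(BJ)/def2-SVP in the gas phase and the energies are given in electronic energy, unless something else is named; a barrier is counted from the separated molecules. The saddle point and the minima on both sides were optimised there, and every other level is a single point on those structures.

Take the shifts one level after another. What does the other small-basis level do? The calculation says that in electronic energy in the gas phase, the change from B3LYP-D3(BJ)/def2-SVP to PBE0-D3(BJ)/def2-SVP//B3LYP-D3(BJ)/def2-SVP lowers the barrier, counted from the separated molecules, by 1.6 kcal/mol. Next in line, in electronic energy in the gas phase, the change from B3LYP-D3(BJ)/def2-SVP to M06-2X/def2-TZVP//B3LYP-D3(BJ)/def2-SVP raises the barrier, counted from the separated molecules, by 6.7 kcal/mol. What of the two range-separated levels? For one of them, in electronic energy in the gas phase, the change from B3LYP-D3(BJ)/def2-SVP to ωB97X-D/6-311+G(d,p)//B3LYP-D3(BJ)/def2-SVP raises the barrier, counted from the separated molecules, by 5.3 kcal/mol. For the other, in electronic energy in the gas phase, the change from B3LYP-D3(BJ)/def2-SVP to ωB97M-V/def2-TZVP//B3LYP-D3(BJ)/def2-SVP raises the barrier, counted from the separated molecules, by 6.8 kcal/mol.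

Now the barriers themselves, in the same order. You start from a 12.2 kcal/mol barrier in electronic energy above the separated molecules at B3LYP-D3(BJ)/def2-SVP in the gas phase. The single point that comes next yields a 10.6 kcal/mol barrier in electronic energy above the separated molecules at PBE0-D3(BJ)/def2-SVP//B3LYP-D3(BJ)/def2-SVP in the gas phase. Then you meet an 18.9 kcal/mol barrier in electronic energy above the separated molecules at M06-2X/def2-TZVP//B3LYP-D3(BJ)/def2-SVP in the gas phase. The fourth entry is a 17.4 kcal/mol barrier in electronic energy above the separated molecules at ωB97X-D/6-311+G(d,p)//B3LYP-D3(BJ)/def2-SVP in the gas phase. The list closes with a 19.0 kcal/mol barrier in electronic energy above the separated molecules at ωB97M-V/def2-TZVP//B3LYP-D3(BJ)/def2-SVP in the gas phase.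

And the other side of the step, from the separate molecules to the cyclohexene? The geometry's own level has a reaction energy in electronic energy between the separate, relaxed molecules of the two sides at B3LYP-D3(BJ)/def2-SVP in the gas phase that comes to -46.9 kcal/mol. On the same structures you find a reaction energy in electronic energy between the separate, relaxed molecules of the two sides at PBE0-D3(BJ)/def2-SVP//B3LYP-D3(BJ)/def2-SVP in the gas phase that comes to -56.6 kcal/mol. The computed value after that is a reaction energy in electronic energy between the separate, relaxed molecules of the two sides at M06-2X/def2-TZVP//B3LYP-D3(BJ)/def2-SVP in the gas phase that comes to -46.3 kcal/mol. Then comes a reaction energy in electronic energy between the separate, relaxed molecules of the two sides at ωB97X-D/6-311+G(d,p)//B3LYP-D3(BJ)/def2-SVP in the gas phase that comes to -50.4 kcal/mol. Write down, to finish, a reaction energy in electronic energy between the separate, relaxed molecules of the two sides at ωB97M-V/def2-TZVP//B3LYP-D3(BJ)/def2-SVP in the gas phase that comes to -49.2 kcal/mol.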